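Fluoro member: `CO[B:8](OC)[C@@H:9]1[CH:5]=[CH:2][CH:6]=[C:1]1F>>CO[B:8](OC)[C:1]1(F)[CH:9]=[CH:5][CH:2]=[CH:6]1`. 4-pyridyl member: `CO[B:8](OC)[C@H:9]1[CH:5]=[CH:2][CH:6]=[C:1]1c1ccncc1>>CO[B:8](OC)[C:1]1(c2ccncc2)[CH:9]=[CH:5][CH:2]=[CH:6]1`. As drawn, from left to right, either reaction is a [1,5]-sigmatropic shift of a boryl group around a cyclopentadiene ring.

Same in the fluoro member and the 4-pyridyl member: the dimethoxyboryl group, which is boron B8 with its two methoxy groups, and the ring that carries it. Each reactant is a cyclopentadiene, a ring of five carbon atoms with two carbon-carbon double bonds. Walking round the ring: C9, C5, C2, C6, C1, then back to C9. C9 is the saturated ring carbon, carrying one hydrogen and B8. The double bonds are C5-C2 and C6-C1.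

Bond changes, identical for both members: B8-C1 forms and B8-C9 breaks. C9-C5 rises to a double bond, and C6-C2 rises to a double bond. C1-C6 drops to a single bond, and C2-C5 drops to a single bond.

The one group that differs sits on C1: a fluorine atom in the fluoro member, and in the 4-pyridyl member a pyridine ring bonded through the carbon opposite its nitrogen. That puts the group directly on a reacting atom. C1 is the carbon that takes up boron, and it is the ring neighbour of C9, the carbon that boron leaves.

Each product is again a cyclopentadiene, an isomer of its reactant. C1 is now the saturated ring carbon, carrying B8 and the varied group on the same atom, and C9 is a double-bonded ring carbon with its one hydrogen.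

Both kinds of energy rest on the geometries computed at B3LYP-D3(BJ)/def2-SVP, and the harmonic frequencies are computed there too; all barriers here come from one level, B3LYP-D3(BJ)/def2-SVP, in the gas phase; a barrier means, for both members, the height above the reactant at its lowest located minimum; two barriers that lie 1.0 kcal/mol or less apart count as too close to call; 298.15 K and 1 atm, ideal gas, are the conditions of the free energies. In electronic energy one finds a barrier of 21.7 kcal/mol for the fluoro member and of 21.9 kcal/mol for the 4-pyridyl member: the two lie 0.2 kcal/mol apart, too close to call. For the fluoro member the barrier in free energy is 22.7 kcal/mol, for the 4-pyridyl member it is 21.5 kcal/mol; the 4-pyridyl member's is the lower by 1.2 kcal/mol. The barriers move by +1.0 kcal/mol for the fluoro member and by -0.4 kcal/mol for the 4-pyridyl member between electronic energy and free energy; taken as the 4-pyridyl member's barrier less the fluoro member's, the gap is +0.2 kcal/mol in electronic energy and -1.2 kcal/mol in free energy, a move of 1.4 kcal/mol. With 71 pairs of 53 reactions of this class counted, a gap moves by 0.3 kcal/mol in the median where a barrier moves by 0.6 kcal/mol (sizes alone), and by 0.7 kcal/mol or less in eight pairs of ten; taken over the 45 pairs whose gap is called in electronic energy: the same order in free energy in 36, the other order in none, too close to call in 9; this pair is among those counted. As for a further pair of this class, the gap in electronic energy stands for the gap in free energy, give or take 0.7 kcal/mol in eight cases of ten; a barrier by itself moves by 0.6 kcal/mol in the median, at least twice as far as a gap (0.3 kcal/mol); what is counted is what the change of the kind of energy does to a pair's gap, not the error of the harmonic treatment. This pair's own move of the gap, 1.4 kcal/mol, lies beyond the 0.7 kcal/mol that covers eight cases of ten; the order of the two is too close to call in electronic energy and called in free energy, with the 4-pyridyl member the lower.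

How often such an estimate holds was counted on some computed cases of the class; for further cases it may hold less often.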